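Every bond stays where it is on both sides of this step, and each molecule ends as the same drawing it began as. The step, each time, is a turn around the bond between two aromatic rings, by way of the flat form. I have two cases for you; please read them side by side before looking at any energy. Both geometries and energies were produced by a neural network potential, OrbMol v2.

The first is `c1([c:3](C#N)[c:8](-[c:5]2[cH:7]cc(F)c[c:1]2F)[c:4]([C:2]#N)s1)NC(C)=O`, case A. Its five-membered thiophene ring carries an acetylated amino group beside the sulfur, and C8 of that ring is joined to C5 of a benzene ring with two fluorines. The second is `[c:15]1([Cl:10])nc2c(cccc2)[cH:16][c:18]1-[c:12]1[c:13]([C:11]#N)c(nc(N)[c:14]1[C:9]#N)Sc1ccccc1`, case B. Its six-membered pyridine ring carries an amino group and a phenyl group on sulfur, and C12 of that ring is joined to C18 of a quinoline with a chlorine beside its ring nitrogen.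

At the moving part the two drawings share a pattern: one ring brings a cyano group on each flank, and its partner brings a halogen on one flank and a bare hydrogen on the other. They part ways in the ring size of the cyano-bearing partner, in the halogen, and in the extra benzene ring fused onto the quinoline.

Start with case A. Next to the axis of case A, C4 bears a cyano group, C3 bears a cyano group, C1 bears a fluorine and C7 bears a hydrogen. Now swing the rings through. At the top C4 of case A faces C7 and C3 faces C1. At the top the twist about C8-C5 of case A comes to 0°; it is about 50° at the outset and about 50° at the finish. Where C4 of case A passes C7, C2···H7 closes to 2.14 Å at the top.

Now for the energy of that passage. Values are gas-phase electronic energy, measured from the starting form. The path climbs to a saddle point 8.9 kcal/mol above the start for case A. One starting conformer of each molecule was followed. The end minus the start of case A is 0.0 kcal/mol, too little to call one the lower. The potential mimics ωB97M-V/def2-TZVPD.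

Turn to case B, and read its edges in the same order. Of the four atoms beside the axis of case B, C15 bears a chlorine, C16 bears a hydrogen, C14 bears a cyano group and C13 bears a cyano group. In the flat form of case B C14 lines up with C16, and C13 with C15. At the top the twist about C12-C18 of case B comes to 12°; it is about 70° at the outset and about 75° at the finish. The torsion C14-C12-C18-C15 of case B measures 170° at the top. On the edge where C14 of case B faces C16, the closest contact at the top is C9···H16 at 2.07 Å. At the top, where C13 of case B meets C15, C11···Cl10 is down to 2.77 Å. Two further readings belong in your notes, both taken at the hinge itself. C12-C18 of case B goes from 1.48 Å at the outset to 1.50 Å at the top and to 1.48 Å at the finish. The angle C13-C12-C18 of case B reads 129° at the top, against 121° at the outset and 121° at the finish.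

The path here has to cross a barrier of 30.3 kcal/mol for case B. End minus start of case B is 0.0 kcal/mol, too little to call one the lower.

Set the two paths together. From case A to case B the barrier goes up by 21.4 kcal/mol. Keep both drawings in front of you when you quote that figure. These are different molecules, so a gap in barrier need not come from the axis alone. One last note for your file on these two rings. Each molecule has a single computed saddle point here, and more may exist.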